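Problem. Take the rearrangement `[H]/N=[C:1](/C)[NH:8][C:6]#[CH:9]>>[H]/N=[C:1](/C)[CH:9]=[C:6]=[NH:8]`. How high is the barrier above the reactant, and which of the two bonds, the breaking N8-C1 or the forming C1-C9, is further along at the transition state? Bond orders (Wiberg, IAO basis) and IAO charges are ours, at B3LYP-D3(BJ)/def2-SVP on the geometries of the RGD1 data set. The saddle point and the energies are that set's own: electronic energies at B3LYP-D3/TZVP in the gas phase, each side as the set optimised it. The set assigned the saddle point to this reaction with a trained classifier, and it reports no path followed from it at a DFT level. In the set the step runs the other way round, from the side told here as the product; the barrier at the set's level is counted from the set's own energies of the saddle point and of the side told here as the reactant.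

I read the structures. In the reactant C1 carries an imine nitrogen, a methyl group and N8. N8 holds a hydrogen and is bonded to C6. C6 is triply bonded to C9, and C9 is the terminal carbon with one hydrogen. In the product C1 keeps its imine nitrogen and its methyl group. Its third partner is now C9. N8 sits at the outer position of a cumulated chain of C9, C6 and N8.

I list the bonds. N8-C1 breaks. C1-C9 forms. C6-C9 drops to a double bond. N8-C6 rises to a double bond. No hydrogen changes its place. The group on C1 changes partner from N8 to C9, with C6 between them.

What shape does the transition state have? The reacting atoms C1, N8, C6 and C9 form a ring of four atoms.

How near is C1 to each of its two partners there? The optimised saddle point has lengths of 2.25 Å for N8-C1 and 2.46 Å for C1-C9 at the transition state.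

What do the bond orders say about these two contacts? I find a bond order of 0.20 for N8-C1 and a bond order of 0.16 for C1-C9.

How far has each bond come in its own change? On that count, N8-C1 stands at 83% of its change in bond order, and C1-C9 stands at 12% of its change in bond order. The comparison is now plain: N8-C1 is further along than C1-C9 at the transition state.

What about the chain between N8 and C9? The same picture shows a bond order of 1.48 for N8-C6 at the transition state and a bond order of 2.25 for C6-C9.

Where does the saddle point stand overall? On average the two forming and breaking bonds stand at 48% of their change in bond order, and this is a central transition state.

Now the energies. How high is the climb? The calculation gives a barrier of 68.9 kcal/mol above the reactant. Where does the product lie? The step comes with a -14.5 kcal/mol reaction energy. And the way back? It faces a reverse barrier above the product that comes to 83.4 kcal/mol.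

The answer: a barrier of 68.9 kcal/mol above the reactant at B3LYP-D3/TZVP; N8-C1 further along than C1-C9 at the transition state.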